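Start with what sits around the reacting atoms. In the ketene `[O:2]=[C:6]=[CH:8][C:9](=[O:7])c1ccccc1`, C6 is the central ketene carbon, bonded to O2 and to C8. C8 carries one hydrogen and is bonded to C9, the ketone carbon, which bears O7 and a phenyl ring. In the alkyne `[CH:4]#[C:3]SC`, C3 carries a methylthio group and C4 carries a hydrogen. The reaction as drawn is `c1ccc([C:9]([CH:8]=[C:6]=[O:2])=[O:7])cc1.CS[C:3]#[CH:4]>>CS[c:3]1[o:7][c:9](-c2ccccc2)[cH:8][c:6](=[O:2])[cH:4]1`. As drawn, from left to right, this step is a [4+2] cycloaddition of an alpha-oxoketene with an alkyne to a 4H-pyran-4-one. The new bonds are O7-C3 and C6-C4, and O2 stays on C6 as the ketone oxygen. In the drawn product, C9-C8 rises to a double bond, O7-C9 drops to a single bond, C8-C6 drops to a single bond and C3-C4 drops to a double bond. The product `CSc1cc(=O)cc(-c2ccccc2)o1` has a six-membered ring.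

From the structures alone, one would expect C6 to be strongly electrophilic, with the acyl group further lowering its unoccupied orbital. The forecaster thought the methylthio group on C3 would make C4 the nucleophilic end. The forecaster concluded that this good electronic match on a reactive ketene should keep the barrier down. The forecaster reasoned that two weak pi bonds would be traded for two sigma bonds, and that using up a high-energy ketene should release energy.

Time to put energies on the step: what follows is electronic energy at ωB97M-V/def2-TZVP on geometries from B3LYP-D3(BJ)/def2-SVP in the gas phase wherever nothing else is named, with each barrier counted from the separated molecules. The calculation finds a 13.2 kcal/mol barrier in electronic energy above the separated molecules at ωB97M-V/def2-TZVP//B3LYP-D3(BJ)/def2-SVP in the gas phase. As for the height of the climb, the blind forecast of 21.0 kcal/mol for the barrier in electronic energy above the separated molecules at ωB97M-V/def2-TZVP//B3LYP-D3(BJ)/def2-SVP in the gas phase was 7.8 kcal/mol too high.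

Zero-point energy is the vibrational energy that a molecule keeps even at absolute zero. Counting it gives a 14.0 kcal/mol barrier in electronic energy with zero-point energy above the separated molecules at ωB97M-V/def2-TZVP//B3LYP-D3(BJ)/def2-SVP in the gas phase. Next comes a 13.6 kcal/mol barrier in enthalpy above the separated molecules at ωB97M-V/def2-TZVP//B3LYP-D3(BJ)/def2-SVP in the gas phase. The step then shows a 26.6 kcal/mol barrier in free energy (harmonic, 1 atm) above the separated molecules at ωB97M-V/def2-TZVP//B3LYP-D3(BJ)/def2-SVP in the gas phase. Treating the low modes differently gives a 27.4 kcal/mol barrier in free energy (low modes after Grimme, 1 atm) above the separated molecules at ωB97M-V/def2-TZVP//B3LYP-D3(BJ)/def2-SVP in the gas phase. Changing the standard state brings a 24.7 kcal/mol barrier in free energy (harmonic, 1 M) above the separated molecules at ωB97M-V/def2-TZVP//B3LYP-D3(BJ)/def2-SVP in the gas phase. With both changes, the figure is a 25.5 kcal/mol barrier in free energy (low modes after Grimme, 1 M) above the separated molecules at ωB97M-V/def2-TZVP//B3LYP-D3(BJ)/def2-SVP in the gas phase.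

Now keep the structures and change the method. With the saddle point and the minima on both sides kept as optimised at B3LYP-D3(BJ)/def2-SVP, the barrier in electronic energy above the separated molecules in the gas phase comes to 5.2 kcal/mol at B3LYP-D3(BJ)/def2-SVP, 3.7 kcal/mol at B3LYP-D3(BJ)/6-31G(d), 8.1 kcal/mol at B3LYP-D3(BJ)/def2-TZVP, 13.1 kcal/mol at M06-2X/def2-TZVP and 13.2 kcal/mol at ωB97M-V/def2-TZVP. Taken one at a time against the geometry's own level, in electronic energy in the gas phase, the change from B3LYP-D3(BJ)/def2-SVP to B3LYP-D3(BJ)/6-31G(d)//B3LYP-D3(BJ)/def2-SVP lowers the barrier, counted from the separated molecules, by 1.5 kcal/mol. In electronic energy in the gas phase, the change from B3LYP-D3(BJ)/def2-SVP to B3LYP-D3(BJ)/def2-TZVP//B3LYP-D3(BJ)/def2-SVP raises the barrier, counted from the separated molecules, by 2.9 kcal/mol. In electronic energy in the gas phase, the change from B3LYP-D3(BJ)/def2-SVP to M06-2X/def2-TZVP//B3LYP-D3(BJ)/def2-SVP raises the barrier, counted from the separated molecules, by 7.9 kcal/mol.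

The step ends in the product. The geometry's own level gives a -56.4 kcal/mol reaction energy in electronic energy between the minima at the two ends of the path at B3LYP-D3(BJ)/def2-SVP in the gas phase. The home level gives a -52.0 kcal/mol reaction energy in electronic energy between the minima at the two ends of the path at ωB97M-V/def2-TZVP//B3LYP-D3(BJ)/def2-SVP in the gas phase. The separated molecules show a -56.2 kcal/mol reaction energy in electronic energy between the separate, relaxed molecules of the two sides at ωB97M-V/def2-TZVP//B3LYP-D3(BJ)/def2-SVP in the gas phase. The blind forecast of -52.0 kcal/mol for the reaction energy in electronic energy between the separate, relaxed molecules of the two sides at ωB97M-V/def2-TZVP//B3LYP-D3(BJ)/def2-SVP in the gas phase was 4.2 kcal/mol too high.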